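Which bonds have to be made and broken to get from the left side to the right side of `c1ccc(C[C:8](=[O:1])[N-:2][N+:3]#[C:9]c2ccccc2)cc1>>c1ccc(C[c:8]2[o:1][c:9](-c3ccccc3)[n:3][n:2]2)cc1`?

The step drawn here, read from left to right, is a ring closure of an N-acyl nitrile imine to a 1,3,4-oxadiazole.

One new bond has to be made: C9-O1 forms, joining the carbonyl oxygen O1 to the carbon C9 at the other end of the chain. No bond breaks outright, but the drawing changes at three further bonds. C8-O1, the carbonyl double bond of the reactant, drops to a single bond, and O1 is bonded to both C8 and C9 in the product. N2-C8 is a single bond in the reactant, between the carbonyl carbon and the negatively charged nitrogen, and it rises to a double bond. C9-N3 is drawn as a triple bond in the reactant, with the positive charge on N3, and as a double bond in the product written with alternating bonds.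

The reactant holds an open chain of five atoms, O1, C8, N2, N3 and C9, and joining its two ends gives a five-membered ring. The formal charges on N2 and N3 have no counterpart in the product, which is drawn neutral. C8 carries a benzyl group, attached through its methylene carbon, and C9 carries a phenyl group, attached directly.

Every structure stays as optimised in the gas phase; a solvent model changes the energy alone; the level is B3LYP-D3(BJ)/def2-SVP throughout, and the kind of energy is electronic; every barrier is taken from the reactant at its lowest located minimum. This step's barrier is 6.3 kcal/mol in the gas phase and 7.0 kcal/mol in a conductor-like polarizable continuum model of toluene: a change of +0.7 kcal/mol. Across the 134 steps counted in this class, the barrier shifts by a median of +0.8 kcal/mol, in eight of ten steps by +0.3 kcal/mol to +1.0 kcal/mol; this step is one of the counted; it lies within that span. As for a further step of this class, the barrier in the conductor-like model of toluene is estimated as the one in the gas phase plus 0.8 kcal/mol, the margin being 0.5 kcal/mol, the span's greatest distance from the median; the margin is as wide as the shift scatters in the class and says nothing of a model's accuracy; more than half of the median shift is margin here (0.5 kcal/mol of 0.8 kcal/mol): the direction carries to a further step, the size much less so. For the step at hand, 6.3 kcal/mol plus 0.8 kcal/mol gives 7.1 kcal/mol; computed in the conductor-like model of toluene, the barrier is 7.0 kcal/mol; the two lie 0.1 kcal/mol apart, inside the margin; the barrier in the gas phase, left as it is, lies 0.7 kcal/mol from the value computed in the conductor-like model of toluene.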